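`[CH:2]#[N+:5][O-:9].C[C:4]1=[CH:6]CCC1=O>>C[C@@:4]12C(=O)CC[C@@H:6]1[O:9][N:5]=[CH:2]2`

`[CH:2]#[N+:5][O-:9].COC(=O)[C:4]1=[CH:6]CCC1=O>>COC(=O)[C@@:4]12C(=O)CC[C@@H:6]1[O:9][N:5]=[CH:2]2`

The pair shown is made of two reactions of a single class: from left to right as drawn, a 1,3-dipolar cycloaddition of a nitrile oxide to an alkene each time.

One swap between the two drawings: the group on C4 is methyl in the methyl member and methoxycarbonyl in the methoxycarbonyl member. Left-hand side of each: the same nitrile oxide, a chain C2-N5-O9 with a hydrogen on C2, a triple bond C2-N5, a positive charge on N5 and a negative charge on O9, plus a five-membered ring ketone with its double bond C4-C6. C4 stands next to the ring's carbonyl carbon, and C6 carries a hydrogen. Right-hand side of each: one uncharged bicyclic product. The bond changes are the same in both members. C2-C4 and O9-C6 are the two bonds that form. C4-C6 drops to a single bond. C2-N5 is drawn double on the right, with the triple bond gone, and the charges on N5 and O9 are gone as well. The new ring has five atoms, C2, N5, O9, C6 and C4, and it shares C4-C6 with the old ring. The changed group sits directly on C4, an atom whose bonds change, on both sides. It is bound there through the methyl carbon in the methyl member and through the group's carbonyl carbon in the methoxycarbonyl member. On the right-hand side C4 holds that group, C2, C6 and the ring's carbonyl carbon.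

Only the level changes; the reaction energies stay electronic and in the gas phase; lower means further towards the negative; at 1.0 kcal/mol or less apart, two reaction energies are too close to call; at neither level is a structure relaxed again: reactants and products stand as optimised at B3LYP-D3(BJ)/def2-SVP; right-hand side less left-hand side, taken between the separate, relaxed molecules of the two sides: that is either member's reaction energy.

At M06-2X/def2-TZVP, -40.5 kcal/mol is computed as the reaction energy of the methyl member, -42.7 kcal/mol as that of the methoxycarbonyl member; the two differ by 2.2 kcal/mol, with the methoxycarbonyl member the lower.

The reaction energies at ωB97M-V/def2-TZVP are -43.8 kcal/mol (the methyl member) and -46.0 kcal/mol (the methoxycarbonyl member); the methoxycarbonyl member's reaction energy is the lower of the two, by 2.2 kcal/mol.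

Subtracting the methyl member's reaction energy from the methoxycarbonyl member's gives the energy of a formal exchange: the methoxycarbonyl member's reaction forwards, the methyl member's backwards.

The methyl member's reaction energy shifts by -3.3 kcal/mol between M06-2X/def2-TZVP and ωB97M-V/def2-TZVP; the methoxycarbonyl member's shifts by -3.3 kcal/mol: the difference stays at -2.2 kcal/mol, the same to the tenth.

For 865 pairs from 961 reactions of the class, a reaction energy shifts by 4.3 kcal/mol in the median, a difference by 0.3 kcal/mol (sizes only); eight in ten differences change by 0.7 kcal/mol at most; for the 595 pairs that can be ranked at M06-2X/def2-TZVP, the ranking at ωB97M-V/def2-TZVP is the same in 561, reversed in none and too close to call in 34; this pair was itself counted.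

If the pair is a new one of this class, the difference at M06-2X/def2-TZVP is kept as the estimate at ωB97M-V/def2-TZVP, with 0.7 kcal/mol either way covering eight cases out of ten; the ranking is kept in 561 of 595 ranked pairs; one reaction energy alone shifts by 4.3 kcal/mol in the median, at least double the 0.3 kcal/mol of a difference; whether either level is right in itself, these counts do not say.

The rule holds exactly here: the difference is the same to the tenth at both settings; the ranking is the same both times: the methoxycarbonyl member lies lower at M06-2X/def2-TZVP and at ωB97M-V/def2-TZVP.

How often such an estimate holds was counted on some computed cases of the class; for further cases it may hold less often.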